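Before any calculation, a forecaster could see the drawn structures and the bonds that change; it could see no number from the calculation. The step as drawn is `O=[S@@:1](C(F)(F)F)[O:7][CH2:2][CH:6]=[CH2:8]>>O=[S@:1](C(F)(F)F)([CH2:8][CH:6]=[CH2:2])=[O:7]`. As drawn, from left to right, this step is a [2,3] rearrangement of an allyl sulfinate to an allyl sulfone.

The structures can be read atom by atom. In `[CH2:8]=[CH:6][CH2:2][O:7][S@@:1](=O)C(F)(F)F` the sulfur S1 carries the trifluoromethyl group, one oxygen joined by a double bond, and a single bond to O7. O7 is bonded to C2, C2 is bonded to C6, and C6 is joined to the methylene end C8 by a double bond. In `[CH2:2]=[CH:6][CH2:8][S:1](=O)(=[O:7])C(F)(F)F` S1 is bonded to C8 and to two oxygens by double bonds, one of them O7, and the carbon-carbon double bond stands between C6 and C2. C8-S1 forms and C2-O7 breaks. C8-C6 drops to a single bond, while C6-C2 and O7-S1 each rise to a double bond. The five atoms S1, O7, C2, C6 and C8 form the ring of the transition state.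

The forecaster pictured the sulfur lone pair attacking C8 while the carbon-oxygen bond loosened. It reasoned that the sulfone would be a much stronger and more stable bonding arrangement at sulfur than the sulfinate ester. The forecaster concluded that the step would run strongly downhill and that the transition state should resemble the reactant more than the product. The forecaster thought that the trifluoromethyl group would work in two opposing ways. It would withdraw electron density from sulfur and should leave the lone pair a poorer nucleophile toward C8. That weakness was thought to retard formation of the new bond. The same group should also make the sulfinate oxygen a better leaving group. The forecaster inferred that C2-O7 would already be substantially stretched at the transition state, and that C8-S1 would still be long there. It concluded with one expected value for each of these two lengths. The forecaster argued that the weaker nucleophile at sulfur should raise the barrier somewhat. It reasoned that the good leaving group and the favourable energy of the step would compensate. The forecaster concluded that one value for the free energy barrier and an early transition state would describe the step.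

For the energies that come next, the level is ωB97M-V/def2-TZVP//B3LYP-D3(BJ)/def2-SVP in the gas phase and the energies are given in free energy (low modes after Grimme, 1 M), unless something else is named; a barrier is counted from the minimum at the reactant end of the path. The sulfone end of the path is reached with a reaction energy in free energy (low modes after Grimme, 1 M) between the minima at the two ends of the path at ωB97M-V/def2-TZVP//B3LYP-D3(BJ)/def2-SVP in the gas phase that comes to -8.6 kcal/mol. The climb itself comes to a barrier of 34.4 kcal/mol in free energy (low modes after Grimme, 1 M) above the minimum at the reactant end of the path at ωB97M-V/def2-TZVP//B3LYP-D3(BJ)/def2-SVP in the gas phase. The blind forecast of 27.0 kcal/mol for the barrier in free energy (low modes after Grimme, 1 M) above the minimum at the reactant end of the path at ωB97M-V/def2-TZVP//B3LYP-D3(BJ)/def2-SVP in the gas phase came out 7.4 kcal/mol too low.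

The geometry of the saddle point comes next, starting with the contact between sulfur and carbon. The optimised structure has C8-S1 measuring 2.55 Å at the transition state; the forecast of 2.55 Å for C8-S1 came out exactly right, which counts as a hit. For scale, the same pair of atoms ends with C8-S1 measuring 1.83 Å at the product end of the path. The carbon-oxygen bond sets out from C2-O7 measuring 1.44 Å at the reactant end of the path. At the saddle point the calculation places C2-O7 measuring 2.10 Å at the transition state. The forecast of 2.15 Å for C2-O7 came out 0.05 Å too long, which counts as a hit.

Next comes the electronic description of the saddle point. By bond order is meant the Wiberg bond order in the IAO basis, by charge the IAO charge, at B3LYP-D3(BJ)/def2-SVP. The two bonds drawn as forming and breaking appear as C8-S1 with a bond order of 0.21 at the transition state and C2-O7 with a bond order of 0.33. Within the allyl chain the same structure has C6-C2 with a bond order of 1.44 and C8-C6 with a bond order of 1.50, and the link between oxygen and sulfur appears as O7-S1 with a bond order of 1.03. The charges on these two atoms are best read in pairs. O7 carries a charge of -0.57 e on O7 at the reactant end of the path, set beside a charge of -0.75 e on O7 at the transition state. S1 carries a charge of 1.20 e on S1 at the reactant end of the path, set beside a charge of 1.40 e on S1 at the transition state.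

The last question concerns the course of the step. The path has a single stage, and along the path C8-S1 lags behind C2-O7. C8-S1 has made 28% of its change in bond order at the transition state, and C2-O7 has made 65% of its change in bond order. On average the two forming and breaking bonds stand at 46% of their change in bond order. The blind forecast that the transition state would be early does not hold: this is a central transition state.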